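Notes to self on one displacement. What the forecaster had in front of it: the structures and the bonds that change, and no number from the calculation. The reaction as drawn is `O([C@H]1CCCC[C@@H]1[N:9](C)C)C/C=C/c1ccccc1.[CH2:8]([Br:6])C=C>>C([CH2:8][N+:9](C)(C)[C@@H]1[C@H](CCCC1)OC/C=C/c1ccccc1)=C.[Br-:6]`. As drawn, the step is a substitution of halide by a tertiary amine.

Reading the drawing first. The substrate is built on a six-membered carbon ring. One ring carbon bears N9 with its two methyl groups. The neighbouring ring carbon bears an ether oxygen, and that oxygen carries a chain with a phenyl ring on it. In the allyl bromide, C8 carries Br6 and a vinyl group. N9-C8 forms and C8-Br6 breaks. Two neutral reactants give a cation, with the positive charge on N9, and a bromide anion.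

The forecaster reasoned that two neutral partners would give separated charges and that only the attraction inside the pair would ease this. That should push the barrier up. The forecaster argued that a primary C8 and the vinyl group beside it should pull the barrier down. It thought that bromide as a good leaving group and a strongly nucleophilic N9 should help too. It reasoned that the secondary ring carbon on N9 and the alkoxy group next to it would make the approach to C8 harder. For the geometry, the forecaster expected a strong stretch of C8-Br6 at the saddle from growing ionic character. It reasoned that the surroundings of N9 should keep N9-C8 somewhat longer than with an unhindered amine.

Now the calculation. A neural network potential named OrbMol v2 yielded both energies and geometries. For the energies, counting starts at the complex of both partners, in gas-phase electronic energy, where nothing else is named.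

This step carries a barrier of 23.9 kcal/mol. The blind guess of 18.0 kcal/mol for the barrier proved 5.9 kcal/mol too low. The barrier is that of one initial conformer.

Next, the saddle point itself. GFN2-xTB gave the Wiberg bond orders and the charges. On that scale the structure has N9-C8 with a bond order of 0.33 in the transition state and C8-Br6 with a bond order of 0.45. Across C8, the computed geometry has N9-C8-Br6 at 163° at the saddle.

Now the lengths, one bond at a time. The product has an N9-C8 length of 1.52 Å at the product end. The computed saddle point has N9-C8 measuring 2.01 Å in the transition structure. The forecast of 2.08 Å for N9-C8 came out 0.07 Å too long.

Over to the other bond. The allyl bromide has C8-Br6 measuring 1.96 Å at the reactant end of the path. The optimised saddle point has a C8-Br6 distance of 2.57 Å at the saddle point. The forecast of 2.48 Å for C8-Br6 ended up 0.09 Å too short. The potential approximates ωB97M-V in def2-TZVPD.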